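The first thought on seeing `O=[c:4]1[o:3][n:6][c:7](-[c:2]2ccc(C3OCCO3)o2)[o:5]1>>O=[C:4]=[O:3].c1c[c:2]([N:6]=[C:7]=[O:5])oc1C1OCCO1` goes to the five-membered ring on the left. As drawn, from left to right, this step is a loss of carbon dioxide from a dioxazolone to an isocyanate (the Lossen type). The ring is built from C4, O3, N6, C7 and O5, with a carbonyl oxygen on C4, and the furan ring is attached through C2 to C7. Read across the arrow, the drawing asks for three bonds to break and one to form: C2-C7, N6-O3 and C4-O5 are lost, and C2-N6 is the new bond. C4 leaves with O3 and its carbonyl oxygen as carbon dioxide, while C7 stays joined to N6 and O5 in the isocyanate.

The forecaster reasoned that the nitrogen-oxygen bond should lead, as the weakest bond of the ring. Its cleavage should unmask an electron-deficient nitrogen, and that nitrogen should invite the furyl carbon to migrate. The forecaster pictured the attached furan carbon as a good migrating group. The forecaster argued that the electron push of the furan and the release of carbon dioxide should both ease the step, and it guessed a barrier from that. The forecaster judged that a step with so large a driving force should have its transition state on the reactant side. It expected the nitrogen-oxygen bond to be largely broken there and C4-O5 to be lengthened. It expected C2-C7 to be only slightly stretched and C2-N6 to remain long, with the furyl carbon starting to bridge C7 and N6. The forecaster concluded that the transition state would be early.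

The calculation locates a saddle point with a single imaginary frequency of 449i cm-1. The height of that saddle point is the next question. Unless the sentence names something else, read every energy as free energy (low modes after Grimme, 1 atm) at ωB97M-V/def2-TZVP on geometries from B3LYP-D3(BJ)/def2-SVP in the gas phase and every barrier as measured from the minimum at the reactant end of the path. One set of structures, the saddle point and the minima on both sides as optimised at B3LYP-D3(BJ)/def2-SVP, gives a barrier in free energy (low modes after Grimme, 1 atm) above the minimum at the reactant end of the path in the gas phase of 36.1 kcal/mol at B3LYP-D3(BJ)/def2-SVP, 35.0 kcal/mol at B3LYP/6-31G(d), 32.1 kcal/mol at B3LYP-D3(BJ)/def2-TZVP, 40.5 kcal/mol at ωB97X-D/def2-TZVP and 39.6 kcal/mol at ωB97M-V/def2-TZVP. The blind forecast of 32.0 kcal/mol for the barrier in free energy (low modes after Grimme, 1 atm) above the minimum at the reactant end of the path at ωB97M-V/def2-TZVP//B3LYP-D3(BJ)/def2-SVP in the gas phase came out 7.6 kcal/mol too low. Across the whole step, the calculation has a reaction energy that comes to -47.8 kcal/mol between the minima at the two ends of the path, in free energy (low modes after Grimme, 1 atm) at ωB97M-V/def2-TZVP//B3LYP-D3(BJ)/def2-SVP in the gas phase.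

The geometry comes next. The bond that forms at the migrating carbon shows a C2-N6 distance of 2.08 Å at the transition state, and the product carries a C2-N6 distance of 1.36 Å at the product end of the path. The blind forecast of 2.30 Å for C2-N6 at the transition state came out 0.22 Å too long. For the bond that breaks at the migrating carbon, the path holds a C2-C7 distance of 1.44 Å at the reactant end of the path and a C2-C7 distance of 1.49 Å at the transition state. The forecast of 1.65 Å for C2-C7 came out 0.16 Å too long. Within the ring, the structures carry an N6-O3 distance of 1.41 Å at the reactant end of the path and an N6-O3 distance of 1.94 Å at the transition state. The remaining ring bond has a C4-O5 distance of 1.38 Å at the reactant end of the path and a C4-O5 distance of 2.01 Å at the transition state.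

Bond orders are Wiberg bond orders in the IAO basis and charges are IAO charges, at B3LYP-D3(BJ)/def2-SVP. At the migrating carbon, the saddle point has C2-N6 with a bond order of 0.21 at the transition state and C2-C7 with a bond order of 0.89. C2-N6 has covered 18% of the way to its product bond order, and C2-C7 has covered 18% of the way to its product bond order. The ring bonds around the departing carbon dioxide unit carry N6-O3 with a bond order of 0.35 and C4-O5 with a bond order of 0.27. Elsewhere in the ring, the same structure has C7-O5 with a bond order of 1.45 and O3-C4 with a bond order of 1.63. N6-O3 has covered 65% of the way to its product bond order, and C4-O5 has covered 73% of the way to its product bond order. The forecast that the nitrogen-oxygen bond would lead does not hold on this measure: C4-O5 is further along. The oxygen that stays with the isocyanate carries -0.29 e on O5 at the reactant end of the path and -0.45 e on O5 at the transition state. The oxygen that goes with carbon dioxide carries -0.21 e on O3 at the reactant end of the path and -0.32 e on O3 at the transition state. Over the saddle point, N6-O3 makes up 42% of the stretching of the four forming and breaking bonds in the imaginary mode, and C4-O5 makes up 35% of the stretching of the four forming and breaking bonds in the imaginary mode. C2-N6 makes up 22% of the stretching of the four forming and breaking bonds in the imaginary mode, and C2-C7 makes up 0% of the stretching of the four forming and breaking bonds in the imaginary mode. On average the four forming and breaking bonds stand at 43% of their change in bond order at the transition state. The blind forecast that the transition state would be early does not hold: this is a central transition state.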